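Let us begin with the two molecules as drawn. In `[CH2:5]=[CH:6][CH:2]=[O:3]` a terminal methylene carbon, C5, is double-bonded to C6, C6 is joined to C2, and C2 carries the carbonyl oxygen O3. In `C1CO[CH:7]=[CH:4]C1` the double bond C4-C7 sits inside a six-membered ring, with the ring oxygen attached directly to C7 and a methylene group attached to C4. The product is `C1CO[C@@H:7]2[O:3][CH:2]=[CH:6][CH2:5][C@@H:4]2C1`.

We read the changes off these drawings. C5-C4 forms and O3-C7 forms. C5-C6 drops to a single bond, C2-O3 drops to a single bond, and C4-C7 drops to a single bond. C6-C2 rises to a double bond. C7 ends up bonded to two oxygen atoms, and a second ring is fused onto the one already there. At the saddle point the reacting atoms form a ring of six atoms, and the approach is exo.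

The geometries come from B3LYP-D3(BJ)/def2-SVP, and every other level is a single point on those structures. How high is the barrier, and how does the number differ between levels? How does it differ once the dispersion term is left out?

Before any energy we fix the convention: what follows is electronic energy at B3LYP-D3(BJ)/def2-SVP in the gas phase wherever nothing else is named, with each barrier counted from the separated molecules.

We start with the dispersion term: at B3LYP-D3(BJ)/def2-SVP, in electronic energy, the D3(BJ) dispersion term lowers the barrier, counted from the separated molecules, by 6.9 kcal/mol. Now we keep this term and exchange the basis set: going from B3LYP-D3(BJ)/def2-SVP to B3LYP-D3(BJ)/6-31G(d)//B3LYP-D3(BJ)/def2-SVP, in electronic energy in the gas phase, moves the barrier, counted from the separated molecules, by 0.2 kcal/mol, which counts as about the same. Next on the board is the level with another functional and a triple-zeta basis: going from B3LYP-D3(BJ)/def2-SVP to PBE0-D3(BJ)/def2-TZVP//B3LYP-D3(BJ)/def2-SVP, in electronic energy in the gas phase, moves the barrier, counted from the separated molecules, by 0.8 kcal/mol, which counts as about the same. Then come the two range-separated levels, and going from B3LYP-D3(BJ)/def2-SVP to ωB97X-D/def2-SVP//B3LYP-D3(BJ)/def2-SVP, in electronic energy in the gas phase, raises the barrier, counted from the separated molecules, by 3.4 kcal/mol. For the second of them, going from B3LYP-D3(BJ)/def2-SVP to ωB97X-D/6-311+G(d,p)//B3LYP-D3(BJ)/def2-SVP, in electronic energy in the gas phase, raises the barrier, counted from the separated molecules, by 5.6 kcal/mol.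

With the shifts written down, we turn to the barriers themselves: keeping the structures of the saddle point and of the minima on both sides as B3LYP-D3(BJ)/def2-SVP gave them, the barrier in electronic energy above the separated molecules in the gas phase is 16.8 kcal/mol at B3LYP-D3(BJ)/def2-SVP, 23.6 kcal/mol at B3LYP/def2-SVP, 16.6 kcal/mol at B3LYP-D3(BJ)/6-31G(d), 17.5 kcal/mol at PBE0-D3(BJ)/def2-TZVP, 22.3 kcal/mol at ωB97X-D/6-311+G(d,p) and 20.1 kcal/mol at ωB97X-D/def2-SVP.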